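Study notes on one step: `CC(=O)O/[C:8](=[CH:2]/[C:3](C)=[O:7])[CH3:9]>>CC(=O)O[C:8](/[CH:2]=[C:3](/C)[OH:7])=[CH2:9]`.

On seeing these structures, the forecaster thought of a cyclic arrangement that would carry the hydrogen from the methyl carbon C9 across to the carbonyl oxygen O7, and it judged that arrangement to be geometrically comfortable. As drawn, from left to right, this step is a [1,5] sigmatropic shift of hydrogen from a methyl group, cis to the carbonyl group, to the oxygen of an enone or enal, giving a dienol.

Reading the drawing: C8 carries the acetoxy oxygen and the methyl carbon C9, and it is double-bonded to C2. C2 is joined to C3, which carries a second methyl group and the carbonyl oxygen O7. H9 starts on C9 and ends on O7, so H9-C9 breaks and H9-O7 forms. In the same step C8-C2 and C3-O7 each drop to a single bond, while C9-C8 and C2-C3 each rise to a double bond. The acetoxy group stays attached to C8 on both sides of the arrow.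

The forecaster reasoned that O7 would be a reasonably good acceptor for the hydrogen. It reasoned that a strong carbon-hydrogen bond would have to be largely broken on the way, and that this would weigh on the barrier. It expected a further cost from a hydrogen that must leave a fairly rigid, nearly planar framework. The forecaster judged the acetoxy group on C8 to be a weak donor because its acyl part should pull electron density back. It concluded that the help at the carbon end would be limited. The forecaster concluded that these costs and that limited help should fix its figure for the barrier.

The forecaster assumed that a carbonyl group would be worth more than the extra carbon-carbon double bond. It inferred that the product should lie above the reactant in energy. It concluded that the transition state should lie past the midpoint of the path and be late. The forecaster pictured H9-C9 as considerably stretched at that point. It expected H9-O7 to be unfinished there and shorter than the breaking bond.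

Now the calculation, energies first. Unless something else is named, an energy here is an electronic energy at ωB97M-V/def2-TZVP on geometries from B3LYP-D3(BJ)/def2-SVP in the gas phase and a barrier is counted from the minimum at the reactant end of the path. Start with the medium around the molecule. At B3LYP-D3(BJ)/def2-SVP, in electronic energy, a conductor-like polarizable continuum model of acetonitrile in place of the gas phase raises the barrier, counted from the reactant at its lowest located minimum, by 1.1 kcal/mol. At B3LYP-D3(BJ)/def2-SVP, in electronic energy, the SMD (solvation model based on density) continuum model of toluene in place of the gas phase moves the barrier, counted from the reactant at its lowest located minimum, by 0.5 kcal/mol: the two values count as about the same.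

How high is the climb across the methods tried? On the geometries optimised at B3LYP-D3(BJ)/def2-SVP, the saddle point's and those of the minima on both sides, the barrier in electronic energy above the minimum at the reactant end of the path in the gas phase comes to 26.8 kcal/mol at B3LYP-D3(BJ)/def2-SVP, 30.3 kcal/mol at B3LYP-D3(BJ)/6-31G(d), 29.6 kcal/mol at M06-2X/6-311+G(d,p), 31.9 kcal/mol at M06-2X/6-31G(d) and 29.4 kcal/mol at ωB97M-V/def2-TZVP. The blind forecast of 37.0 kcal/mol for the barrier in electronic energy above the minimum at the reactant end of the path at ωB97M-V/def2-TZVP//B3LYP-D3(BJ)/def2-SVP in the gas phase turned out 7.6 kcal/mol too high. Between the two ends of the step, the calculation has a reaction energy that comes to 10.1 kcal/mol between the minima at the two ends of the path, in electronic energy at ωB97M-V/def2-TZVP//B3LYP-D3(BJ)/def2-SVP in the gas phase.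

On to the saddle point itself. The optimised structure has a single imaginary frequency of 1691i cm-1, and the path runs in one stage. H9-O7 makes up 52% of the stretching of the two forming and breaking bonds in the imaginary mode, and H9-C9 makes up 48% of the stretching of the two forming and breaking bonds in the imaginary mode.

Take the breaking bond: the geometries give an H9-C9 distance of 1.10 Å at the reactant end of the path, then an H9-C9 distance of 1.41 Å at the transition state. The forecast of 1.40 Å for H9-C9 turned out 0.01 Å too short, which counts as a hit. The forming bond comes next, with an H9-O7 distance of 0.97 Å at the product end of the path set against an H9-O7 distance of 1.23 Å at the transition state. The forecast of 1.25 Å for H9-O7 turned out 0.02 Å too long, which counts as a hit.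

Now the electrons. The bond orders are of Wiberg's kind, in the IAO basis and the charges are IAO charges, at B3LYP-D3(BJ)/def2-SVP. The migrating hydrogen carries 0.17 e on H9 at the reactant end of the path, set beside 0.27 e on H9 at the transition state. The carbon it leaves has -0.40 e on C9 at the reactant end of the path, set beside -0.49 e on C9 at the transition state. The oxygen it reaches has -0.44 e on O7 at the reactant end of the path, set beside -0.43 e on O7 at the transition state.

The two bonds to the hydrogen show a bond order of 0.42 for H9-C9 and a bond order of 0.44 for H9-O7. Among the heavy atoms, the bonds that gain double-bond character show a bond order of 1.34 for C9-C8 and a bond order of 1.36 for C2-C3. The two that give it up show a bond order of 1.35 for C8-C2 and a bond order of 1.41 for C3-O7.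

How far along is the step at its top? H9-O7 stands at 53% of its change in bond order, and H9-C9 stands at 57% of its change in bond order. On average the two forming and breaking bonds stand at 55% of their change in bond order. At the transition state, H9-C9 and H9-O7 are about equally far along. The blind forecast that the transition state would be late does not hold: the saddle point is central.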